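`C[C:10](=[O:8])[CH:9]=[C:5]=[O:7].C1C[C:4](=[O:1])CCO1`

What does trading the methyl group on C10 for a trifluoromethyl group do to this ring closure, and where in the transition state does the change show? The methyl reaction is drawn as `C[C:10](=[O:8])[CH:9]=[C:5]=[O:7].C1C[C:4](=[O:1])CCO1>>C[C:10]1=[CH:9][C:5](=[O:7])[O:1][C:4]2(CCOCC2)[O:8]1`. The trifluoromethyl partner is `O=C=CC(=O)C(F)(F)F`, and the ketone `O=C1CCOCC1` is the same in both.

Read the drawing atom by atom. O8, the carbonyl oxygen on C10, forms a new bond to the ketone carbon C4. The ketene carbon C5 forms a new bond to the ketone oxygen O1. Two bonds form, and C4-O1 drops to a single bond. Along the chain, O8-C10 and C9-C5 each drop to a single bond, and C10-C9 rises to a double bond. The product carries a new six-membered ring that shares one atom with the ring of the ketone.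

The group that changes makes no new bond of its own. It sits on C10, an atom that gains no new neighbour but stands directly beside O8, while C9 stands between C10 and C5. Two questions are open. How high is the barrier in each member? And what does each new bond look like at the transition state?

Now the energies. Unless something else is named, an energy here is an electronic energy at ωB97M-V/def2-TZVP on geometries from B3LYP-D3(BJ)/def2-SVP in the gas phase, and a barrier is counted from the separated molecules. From the methyl member to the trifluoromethyl member the barrier in electronic energy above the separated molecules at ωB97M-V/def2-TZVP//B3LYP-D3(BJ)/def2-SVP in the gas phase goes down by 3.4 kcal/mol, from 1.7 kcal/mol to -1.7 kcal/mol.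

Next, look inside the two transition states, one bond at a time. By bond order is meant the Wiberg bond order in the IAO basis, by charge the IAO charge, at B3LYP-D3(BJ)/def2-SVP. The group stands on C10, and O8 stands on C10 too. The bond to ask about next is O8-C4. How much of its change has it made? The share of its change in bond order that O8-C4 has made at the transition state of the trifluoromethyl member, 4%, is smaller than that at the transition state of the methyl member, 14%. The other new bond lies at the opposite end of the chain, past C9. The share of its change in bond order that C5-O1 has made at the transition state of the trifluoromethyl member, 22%, is smaller than that at the transition state of the methyl member, 35%. Taking the two new bonds of one structure side by side, at the transition state of the trifluoromethyl member, O8-C4 is less advanced than C5-O1. On the road from the reactants to the product, the transition state is early in both members.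

The atoms at the ends of the new bonds carry charge as well. For the methyl member the calculation has O8 with a charge of -0.48 e at the transition state of the methyl member and C5 with a charge of 0.48 e. For the trifluoromethyl member it has O8 with a charge of -0.46 e at the transition state of the trifluoromethyl member and C5 with a charge of 0.50 e. At the atoms of the ketone, the two members are about the same in the charge on C4 and the charge on O1, all at the transition state.

Where does each member end up? The reaction energy in electronic energy between the separate, relaxed molecules of the two sides at ωB97M-V/def2-TZVP//B3LYP-D3(BJ)/def2-SVP in the gas phase for the trifluoromethyl member, -31.1 kcal/mol, is higher than that for the methyl member, -36.2 kcal/mol. Another view of the two barriers comes from the geometry calculation itself: the barrier in electronic energy above the separated molecules at B3LYP-D3(BJ)/def2-SVP in the gas phase for the methyl member, -4.5 kcal/mol, is higher than that for the trifluoromethyl member, -7.6 kcal/mol.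

Does the barrier go along with how far C5-O1 has come at the transition state?

In this pair the lower barrier in electronic energy above the separated molecules at ωB97M-V/def2-TZVP//B3LYP-D3(BJ)/def2-SVP in the gas phase goes with the smaller share of its change in bond order that C5-O1 has made at the transition state.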